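Take the drawing and read what sits on the reacting atoms: `C[CH:7]1[CH2:6][C:4]1(C(N)=O)[C:5](=O)O>>C[CH:7]([C:5](=O)O)[C:4](C(N)=O)=[CH2:6]`. A class here gathers steps in which the same bonds change; in this step a carbon-carbon bond forms, two carbon-carbon bonds break and a carbon-carbon single bond becomes a double bond; its fellow members are steps that start from one molecule, from two public data sets, recomputed here. The class takes in which changing bonds share an atom and leaves out all else in a structure; in size the members go up to 10 non-hydrogen atoms.

What do you find at C4? It is a ring carbon with no hydrogen, and it carries two groups: the amide group and the carboxylic acid group, the latter attached through its carbon, C5. Beside C4 stand the other two ring carbons: C6, a methylene carbon, and C7, which carries a methyl group and one hydrogen. The reactant is a cyclopropane, then, with a three-membered ring made of C4, C6 and C7.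

Which bonds change? Start with the ring: C7-C6 breaks, and the three-membered ring opens. At C4, the bond to the carboxylic acid group is lost: C5-C4 breaks. Where does that group end up? On C7, where C7-C5 forms. The remaining change lies between the two carbons that stay linked: C4-C6 rises to a double bond. How many atoms does this involve? Four, and at the saddle point the reacting atoms C4, C5, C6 and C7 form a ring of four atoms.

And the product? It is an open chain with a new double bond. C6 is now a methylene end, C4 bears the amide group beside that double bond, and C7 bears the methyl group, one hydrogen and the carboxylic acid group.

Measured from the minimum at the reactant end of the path, the two barriers share one level, B3LYP-D3(BJ)/def2-SVP in the gas phase, which also gave geometries and harmonic frequencies; in this class one molecule passes through the saddle point. No vibration is ever at rest; what all of them keep at absolute zero is the zero-point energy, and its change enters the barrier. This step's barrier is 83.2 kcal/mol in electronic energy and 79.5 kcal/mol with zero-point energy: a correction of -3.7 kcal/mol. 406 steps counted for the class: a median correction of -2.8 kcal/mol, four in five between -3.8 kcal/mol and -2.0 kcal/mol; this step's correction lies inside that range. With 2.8 kcal/mol taken off, the electronic barrier met the barrier with zero-point energy within 1.0 kcal/mol in at least four of five counted steps; the same serves for a further step of the class. 83.2 kcal/mol less 2.8 kcal/mol leaves 80.4 kcal/mol; computed: 79.5 kcal/mol; the gap, 0.9 kcal/mol, lies inside the margin.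

How often such an estimate holds was counted on some computed cases of the class; for further cases it may hold less often.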